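Let us begin with the ring on the board, `C[C@H:4]1[CH:8]=[C:2](c2ccc(Br)cc2)[CH2:3][C:1](=O)[O:6]1`. C4 carries a methyl group and is bonded to the ring oxygen O6. C2 carries a bromophenyl group and is joined to C8 by the ring double bond. C8 bears one hydrogen and links that double bond to C4. C3 is a methylene group, set between C2 and the carbonyl carbon C1, and C1 is bonded to O6 on its other side. The ring has six members.

Written out with its labels, the step is `C[C@H:4]1[CH:8]=[C:2](c2ccc(Br)cc2)[CH2:3][C:1](=O)[O:6]1>>C/[CH:4]=[CH:8]\[C:2](c1ccc(Br)cc1)=[CH2:3].O=[C:1]=[O:6]`. As drawn, from left to right, this step is a retro-hetero-Diels-Alder loss of carbon dioxide from a 3,6-dihydro-2-pyranone to a diene. On the right we read a diene built from the four carbons C4, C8, C2 and C3, which keeps the methyl group on C4 and the bromophenyl group on C2. Beside it stands carbon dioxide, which holds C1 and O6. Two bonds have to break, C3-C1 and C4-O6. C3-C2, C8-C4 and O6-C1 each rise to a double bond, and C2-C8 drops to a single bond.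

What would one expect from these structures alone? The forecaster reasoned that stretching C4-O6 would leave partial positive charge on C4, a secondary allylic carbon. That charge should spread through C8 onto C2, where the bromophenyl group could absorb it. The departing oxygen on C1 would carry the matching negative character. Stretching C3-C1 would instead put charge on a methylene next to a carbonyl carbon, and the forecaster judged that less favourable, mistakenly taking this methylene to be unactivated when it too is allylic. So the forecaster expected C4-O6 to run ahead of C3-C1 along the path. The forecaster concluded that the step would pass in one stage through one transition state with no intermediate. The forecaster reasoned that the ring must open substantially before the diene conjugation is gained, so the transition state should be central. The forecaster judged that the aryl conjugation and the methyl group on C4 would keep the barrier down.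

Now we walk the path from the reactant end, with two questions to settle on the way. For the numbers that come, the level is B3LYP-D3(BJ)/def2-SVP in the gas phase and the energies are given in electronic energy, unless something else is named; a barrier is counted from the minimum at the reactant end of the path. For the bonds, bond orders are Wiberg bond orders in the IAO basis.

What do the two ring bonds look like at the start of the stretch? In the calculation, at 1% of the stretch of the path in which the bonds change the electronic energy at B3LYP-D3(BJ)/def2-SVP in the gas phase is 11.5 kcal/mol above the minimum at the reactant end of the path, with C3-C1 at 1.52 Å (bond order 0.94), C4-O6 at 1.60 Å (0.83).

Where along the way is the top of the climb? The transition state lies at 55% of the stretch of the path in which the bonds change. And how high is that top? The calculation puts it at a barrier of 42.3 kcal/mol in electronic energy above the minimum at the reactant end of the path at B3LYP-D3(BJ)/def2-SVP in the gas phase. Beside it stands a barrier of 48.8 kcal/mol in electronic energy above the minimum at the reactant end of the path at ωB97M-V/def2-TZVP//B3LYP-D3(BJ)/def2-SVP in the gas phase. The blind forecast of 33.0 kcal/mol for the barrier in electronic energy above the minimum at the reactant end of the path at B3LYP-D3(BJ)/def2-SVP in the gas phase lies 9.3 kcal/mol under the calculated value. As to the place of the saddle point, the blind forecast that the transition state would be central holds: judged by how far the bond changes have come, the transition state is central.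

Now the second question: do the two ring bonds change together or one after the other? C4-O6 is half changed at 39% of the stretch of the path in which the bonds change; C3-C1 is half changed at 64% of that stretch. Computed at the saddle point, at the transition state, C4-O6 is further along than C3-C1. On the sequence, the blind forecast that C4-O6 would change before C3-C1 along the path holds: along the path C3-C1 lags behind C4-O6. And the overall shape of the path? The forecast that the path would run in one stage holds: the path has a single stage.

Behind the saddle point we keep our eyes on the same two bonds. Near the far edge of the stretch, the calculation has this: at 97% of the stretch of the path in which the bonds change the electronic energy at B3LYP-D3(BJ)/def2-SVP in the gas phase is 22.8 kcal/mol above the minimum at the reactant end of the path, with C3-C1 at 2.31 Å (bond order 0.10), C4-O6 at 2.58 Å (0.01). The point at 97% of that stretch is not the path's end: its energy stands 21.9 kcal/mol above the minimum at the product end of the path. The calculation gives a 0.9 kcal/mol reaction energy in electronic energy between the minima at the two ends of the path at B3LYP-D3(BJ)/def2-SVP in the gas phase.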